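`[Pd+:5]([c:1]1c(nc(n([C@H]2C[C@@H]([C@@H](CO)C2)O)c1)=O)N)(<-[OH:3][B-:6](O)([c:2]1ccc(F)cc1)O)<-[P:4](C(C)(C)C)(C(C)(C)C)c1ccccc1-c1ccccc1`

The groups next to Pd5 are a cytosine ring held through its carbon C1, a phosphine held through P4, and a boronate held through its oxygen O3, as the step displays: `[Pd+:5]([c:1]1c(nc(n([C@H]2C[C@@H]([C@@H](CO)C2)O)c1)=O)N)(<-[OH:3][B-:6](O)([c:2]1ccc(F)cc1)O)<-[P:4](C(C)(C)C)(C(C)(C)C)c1ccccc1-c1ccccc1>>[Pd:5](<-[OH:3][B:6](O)O)([c:2]1ccc(cc1)F)([c:1]1c(N)nc(n(c1)[C@H]1C[C@@H]([C@H](C1)CO)O)=O)<-[P:4](C(C)(C)C)(C(C)(C)C)c1ccccc1-c1ccccc1`. The ring nitrogen of the cytosine carries a five-membered carbocycle bearing a hydroxyl and a hydroxymethyl group. P4 belongs to biphenylyl di-tert-butylphosphine. Boron B6 carries hydroxyl groups, O3 among them, and a para-fluorophenyl ring attached through C2. As drawn, the step is a transmetalation from boron to palladium. The para-fluorophenyl ring is the group that moves: C2 leaves B6 for Pd5. Behind both geometries and energies stands a neural network potential named OrbMol v2. Does this ring touch the metal before the step begins? The drawing leaves it out, but C2 bridges B6 and Pd5 from the start. Which atoms on Pd5 stand across from each other at the saddle? At the saddle point the four atoms on Pd5 pair off, C2 across from P4 and O3 across from C1. Pd5-C2 passes from 2.36 Å in the first minimum to 2.17 Å at the saddle and to 2.03 Å in the second minimum. In the first minimum C2-B6 is 1.65 Å, at the saddle point 1.96 Å. The potential aims to copy ωB97M-V/def2-TZVPD. Does the oxygen stay on boron as the ring departs? At the saddle point B6-O3 is 1.48 Å; it is 1.55 Å in the first minimum and 1.40 Å in the second minimum. What shape does boron reach? The sum of the three oxygen-boron-oxygen angles at B6 moves from 329° through 340° in the transition state to 360°. Does the angle at the metal open as the ring moves? At the saddle point the angle C2-Pd5-O3 comes to 76°; it is 69° in the first minimum and 82° in the second minimum. What do the bonds to the groups that stay on the metal do? Pd5-C1 keeps the value 2.00 Å from start to end. Pd5-P4 is 2.31 Å in the first minimum, 2.36 Å at the transition state and 2.47 Å in the second minimum. Values are gas-phase electronic energy, measured from the starting minimum, unless noted. The path crosses a saddle point 10.7 kcal/mol above the start in electronic energy and presents a barrier of 9.6 kcal/mol in free energy at 298 K, low modes treated after Grimme. The path was followed from a single starting conformer. The second minimum faces a barrier of 15.8 kcal/mol in electronic energy for the way back. Where does the step end in energy? Counted from the start, the final form is 5.1 kcal/mol lower in electronic energy. In free energy at 298 K the end lies at -6.0 kcal/mol against the start. No further arrangement of the groups round palladium was computed.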